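We have a ketone on the board, and we look first at what sits around its carbonyl carbon: `C[C@@H:9]1[CH:7]=[C:5](c2cccc(F)c2)[CH2:4][C:2]1=[O:3]>>C/[CH:9]=[CH:7]\[C:5](c1cccc(F)c1)=[CH2:4].[C-:2]#[O+:3]`. C2 carries O3 and belongs to a ring of five atoms. On one side of C2 stands C9, which bears a methyl group and a hydrogen; on the other stands C4, a methylene. C7-C5 is the ring's double bond, and C5 carries a phenyl ring with a fluorine on it. On the right of the arrow we find an open diene and carbon monoxide. Two bonds to C2 break: C9-C2 and C4-C2. C9-C7 rises to a double bond, C5-C4 rises to a double bond, C2-O3 rises to a triple bond, and C7-C5 drops to a single bond.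

As drawn, from left to right, this step is a cheletropic loss of carbon monoxide from a cyclic ketone to a diene.

We optimise the saddle point and the minima on both sides at B3LYP-D3(BJ)/def2-SVP, and every other level here is a single point on those geometries. How high is the barrier at the level that found the structures? What number stands there at each of the other levels?

Barriers are counted from the reactant at its lowest located minimum; unless something else is named they are given in electronic energy, in the gas phase, at B3LYP-D3(BJ)/def2-SVP. For the geometry's own level, the calculation gives a barrier of 58.0 kcal/mol in electronic energy above the reactant at its lowest located minimum at B3LYP-D3(BJ)/def2-SVP in the gas phase. For the whole step we write down a reaction energy in electronic energy between the separate, relaxed molecules of the two sides at B3LYP-D3(BJ)/def2-SVP in the gas phase that comes to 32.5 kcal/mol.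

We begin the single points with the same functional on a new basis set, which brings a barrier of 53.9 kcal/mol in electronic energy above the reactant at its lowest located minimum at B3LYP-D3(BJ)/def2-TZVP//B3LYP-D3(BJ)/def2-SVP in the gas phase. Across the step we now have a reaction energy in electronic energy between the separate, relaxed molecules of the two sides at B3LYP-D3(BJ)/def2-TZVP//B3LYP-D3(BJ)/def2-SVP in the gas phase that comes to 26.0 kcal/mol. As for the shift, going from B3LYP-D3(BJ)/def2-SVP to B3LYP-D3(BJ)/def2-TZVP//B3LYP-D3(BJ)/def2-SVP, in electronic energy in the gas phase, lowers the barrier, counted from the reactant at its lowest located minimum, by 4.1 kcal/mol.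

Now we change the functional and take two basis sets in turn. The first of them yields a barrier of 59.8 kcal/mol in electronic energy above the reactant at its lowest located minimum at M06-2X/6-31G(d)//B3LYP-D3(BJ)/def2-SVP in the gas phase. Beside it we note a reaction energy in electronic energy between the separate, relaxed molecules of the two sides at M06-2X/6-31G(d)//B3LYP-D3(BJ)/def2-SVP in the gas phase that comes to 30.9 kcal/mol. Writing the shift next to it, going from B3LYP-D3(BJ)/def2-SVP to M06-2X/6-31G(d)//B3LYP-D3(BJ)/def2-SVP, in electronic energy in the gas phase, raises the barrier, counted from the reactant at its lowest located minimum, by 1.8 kcal/mol. The second brings a barrier of 58.1 kcal/mol in electronic energy above the reactant at its lowest located minimum at M06-2X/def2-TZVP//B3LYP-D3(BJ)/def2-SVP in the gas phase. Under that goes a reaction energy in electronic energy between the separate, relaxed molecules of the two sides at M06-2X/def2-TZVP//B3LYP-D3(BJ)/def2-SVP in the gas phase that comes to 26.0 kcal/mol. Once again we write the shift: going from B3LYP-D3(BJ)/def2-SVP to M06-2X/def2-TZVP//B3LYP-D3(BJ)/def2-SVP, in electronic energy in the gas phase, moves the barrier, counted from the reactant at its lowest located minimum, by 0.1 kcal/mol, which counts as about the same.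

One functional remains on our list, again with two basis sets. We start with a barrier of 65.2 kcal/mol in electronic energy above the reactant at its lowest located minimum at PBE0-D3(BJ)/def2-SVP//B3LYP-D3(BJ)/def2-SVP in the gas phase. The step as a whole has a reaction energy in electronic energy between the separate, relaxed molecules of the two sides at PBE0-D3(BJ)/def2-SVP//B3LYP-D3(BJ)/def2-SVP in the gas phase that comes to 42.6 kcal/mol. On the board, going from B3LYP-D3(BJ)/def2-SVP to PBE0-D3(BJ)/def2-SVP//B3LYP-D3(BJ)/def2-SVP, in electronic energy in the gas phase, raises the barrier, counted from the reactant at its lowest located minimum, by 7.2 kcal/mol. The last single point yields a barrier of 61.4 kcal/mol in electronic energy above the reactant at its lowest located minimum at PBE0-D3(BJ)/def2-TZVP//B3LYP-D3(BJ)/def2-SVP in the gas phase. Its companion for the step is a reaction energy in electronic energy between the separate, relaxed molecules of the two sides at PBE0-D3(BJ)/def2-TZVP//B3LYP-D3(BJ)/def2-SVP in the gas phase that comes to 37.2 kcal/mol. To close the column, going from B3LYP-D3(BJ)/def2-SVP to PBE0-D3(BJ)/def2-TZVP//B3LYP-D3(BJ)/def2-SVP, in electronic energy in the gas phase, raises the barrier, counted from the reactant at its lowest located minimum, by 3.4 kcal/mol.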